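`C[C:8]1=[C:5](Oc2ccccc2)[CH2:11][CH:10]=[CH:4][CH2:3]1`

The two reacting carbons, C3 and C11, are ring methylene carbons. C3 stands next to C8, which bears a methyl group, and C11 stands next to C5, which bears a phenoxy group. C8 and C5 are joined by a ring double bond. The other neighbours of the reacting carbons, C4 and C10, each carry one hydrogen and share the remaining ring double bond. The step as drawn is `C[C:8]1=[C:5](Oc2ccccc2)[CH2:11][CH:10]=[CH:4][CH2:3]1>>C[c:8]1[c:5](Oc2ccccc2)[cH:11][cH:10][cH:4][cH:3]1.[H][H]`. The step drawn here, read from left to right, is a loss of dihydrogen from a cyclohexa-1,4-diene to an arene. H11-H3 forms, while H11-C11 and C3-H3 break.

The forecaster reasoned that the two carbon-hydrogen bonds and the two ring double bonds would reorganise in one closed loop, and it expected a single transition state with no intermediate. The forecaster judged the difference between the methyl side and the phenoxy side of the ring to be small, and it expected H11-C11 and C3-H3 to lengthen together. The forecaster reasoned that bringing H3 and H11 within bonding distance would demand that both carbon-hydrogen bonds be stretched, so it expected a central transition state. The forecaster argued that the cyclic array would fix the barrier and that the two substituents would trim it only a little.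

How many stages does the path pass through? The blind forecast that the path would run in one stage holds: the path runs in one stage.

Along the path, bond orders are Wiberg bond orders in the IAO basis and charges are IAO charges. Throughout, energies are given in electronic energy at B3LYP-D3(BJ)/def2-SVP in the gas phase, unless something else is named, and a barrier is counted from the minimum at the reactant end of the path. H3 and H11 are the atoms to watch on the way up. 25% into the stretch of the path in which the bonds change, the electronic energy at B3LYP-D3(BJ)/def2-SVP in the gas phase stands at 45.4 kcal/mol above the minimum at the reactant end of the path; H11-H3 is 1.19 Å long (bond order 0.25), H11-C11 is 1.40 Å long (0.62), C3-H3 is 1.40 Å long (0.63).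

Where does the transition state lie? The transition state comes at 35% of the stretch of the path in which the bonds change. The blind forecast that the transition state would be central holds: judged by how far the bond changes have come, the transition state is central.

How high is that saddle point? The calculation gives a barrier of 48.3 kcal/mol in electronic energy above the minimum at the reactant end of the path at B3LYP-D3(BJ)/def2-SVP in the gas phase. Beside it stands a barrier of 52.2 kcal/mol in electronic energy above the minimum at the reactant end of the path at ωB97M-V/def2-TZVP//B3LYP-D3(BJ)/def2-SVP in the gas phase. On the height, the blind forecast of 43.0 kcal/mol for the barrier in electronic energy above the minimum at the reactant end of the path at B3LYP-D3(BJ)/def2-SVP in the gas phase lies 5.3 kcal/mol under the calculated value.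

Do H11-C11 and C3-H3 change together or one after the other? The blind forecast that the two bonds would change together along the path holds: along the path H11-C11 and C3-H3 change together. H11-C11 and C3-H3 are about equally far along at the transition state. H11-C11 reaches half of its change at 35% of the stretch of the path in which the bonds change, and C3-H3 reaches half of its change at 35% of that stretch.

H11-H3 is the bond to look at next, with H11-C11 and C3-H3 beside it. 73% into the stretch of the path in which the bonds change, the electronic energy at B3LYP-D3(BJ)/def2-SVP in the gas phase stands at 33.8 kcal/mol above the minimum at the reactant end of the path; H11-H3 is 0.78 Å long (bond order 0.86), H11-C11 is 1.90 Å long (0.10), C3-H3 is 1.90 Å long (0.10).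

The point at 73% of that stretch is not the path's end: its energy stands 34.7 kcal/mol above the minimum at the product end of the path. The calculation finds a reaction energy in electronic energy between the minima at the two ends of the path at B3LYP-D3(BJ)/def2-SVP in the gas phase that comes to -0.9 kcal/mol.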